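The forecaster could see the drawn structures, the bonds that change, the level and the medium. It could see no energy, no length, no bond order and no charge from the calculation, and it could not tell how the path runs between the two ends.

The step as drawn is `C[C:8](=[O:9])[N:5](c1ccccc1)[SiH3:3]>>C/[C:8]([O:9][SiH3:3])=[N:5]\c1ccccc1`. The step drawn here, read from left to right, is a 1,3-shift of a silyl group from nitrogen to oxygen. In the structure on the left, N5 carries the silyl group, a phenyl ring and the carbonyl carbon C8. C8 also carries a methyl group and is double-bonded to O9. In the structure on the right, the silyl group is bonded to O9, and C8 is double-bonded to N5. Read off the drawing, Si3-O9 forms and Si3-N5 breaks, while N5-C8 rises to a double bond and C8-O9 drops to a single bond. The methyl group on C8 and the phenyl ring on N5 keep their bonds in both drawings.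

From these structures the forecaster pictured Si3 bridged between N5 and O9 at the transition state. It reasoned that silicon would accept a fifth coordination readily, so that the bridge should carry no severe penalty. The forecaster reasoned that electron density delivered to O9 from the nitrogen side would make it a good acceptor for the silyl group. The phenyl ring on N5 was thought to weaken the nitrogen-silicon bond. The forecaster argued that these effects would leave a moderate barrier. The cyclic bridge and the partial breaking of a strong nitrogen-silicon bond should still keep it well above a trivial rotation. Both silicon bonds were expected to be stretched to about the same length, since the migration should be nearly symmetric in bonding terms. The forecaster judged the product to be of comparable stability and the bridge to be balanced, and it concluded that the transition state would be central.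

Four questions stand open at this point: the shape of the path, the lengths of the two silicon bonds, the height of the saddle point and how far the bonds have come.

The calculation locates a saddle point with a single imaginary frequency of 275i cm-1. The path runs in one stage. Of the stretching of the two forming and breaking bonds in the imaginary mode, Si3-O9 makes up 56%, and of the stretching of the two forming and breaking bonds in the imaginary mode, Si3-N5 makes up 44%.

Take the bond that breaks. The path opens with Si3-N5 at 1.79 Å at the reactant end of the path, and the saddle point has Si3-N5 at 2.03 Å at the transition state. The forecast of 2.00 Å for Si3-N5 was 0.03 Å too short, which counts as a hit.

Now the bond that forms. The same saddle point carries Si3-O9 at 1.94 Å. The forecast of 2.00 Å for Si3-O9 was 0.06 Å too long, which counts as a hit. The path closes with Si3-O9 at 1.72 Å at the product end of the path.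

How high does the saddle point stand? What follows is free energy (harmonic, 1 M) at ωB97M-V/def2-TZVP on geometries from B3LYP-D3(BJ)/def2-SVP in the gas phase wherever nothing else is named, with each barrier counted from the reactant at its lowest located minimum. On the geometries optimised at B3LYP-D3(BJ)/def2-SVP, the saddle point's and those of the minima on both sides, the barrier in free energy (harmonic, 1 M) above the reactant at its lowest located minimum in the gas phase comes to 13.4 kcal/mol at B3LYP-D3(BJ)/def2-SVP, 12.2 kcal/mol at M06-2X/6-31G(d), 11.8 kcal/mol at PBE0-D3(BJ)/def2-SVP, 12.8 kcal/mol at ωB97X-D/def2-TZVP and 11.8 kcal/mol at ωB97M-V/def2-TZVP. The blind forecast of 22.0 kcal/mol for the barrier in free energy (harmonic, 1 M) above the reactant at its lowest located minimum at ωB97M-V/def2-TZVP//B3LYP-D3(BJ)/def2-SVP in the gas phase was 10.2 kcal/mol too high.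

Next comes the comparison of the two ends of the step, where the calculation has a reaction energy in free energy (harmonic, 1 M) between the separate, relaxed molecules of the two sides at ωB97M-V/def2-TZVP//B3LYP-D3(BJ)/def2-SVP in the gas phase that comes to 2.0 kcal/mol.

Going from the gas phase to the SMD (solvation model based on density) continuum model of acetonitrile at B3LYP-D3(BJ)/def2-SVP, in electronic energy, moves the barrier, counted from the reactant at its lowest located minimum, by 0.6 kcal/mol, which counts as about the same. Going from the gas phase to the SMD (solvation model based on density) continuum model of toluene at B3LYP-D3(BJ)/def2-SVP, in electronic energy, moves the barrier, counted from the reactant at its lowest located minimum, by 0.2 kcal/mol, which counts as about the same.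

How far have the bonds come at the saddle point? The charges are IAO charges and the bond orders are of Wiberg's kind, in the IAO basis, at B3LYP-D3(BJ)/def2-SVP. The two silicon bonds stand at a bond order of 0.45 for Si3-O9 at the transition state and a bond order of 0.46 for Si3-N5. Around C8 the calculation has a bond order of 1.48 for N5-C8 and a bond order of 1.32 for C8-O9.

The charges can be read atom by atom. The migrating silicon runs from 0.75 e on Si3 at the reactant end of the path to 0.78 e on Si3 at the transition state. For the nitrogen the values are -0.44 e on N5 at the reactant end of the path and -0.34 e on N5 at the transition state. For the oxygen they are -0.47 e on O9 at the reactant end of the path and -0.52 e on O9 at the transition state.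

The progress of the two silicon bonds can be stated directly. Si3-O9 has covered 58% of the way to its product bond order, and Si3-N5 has covered 46% of the way to its product bond order. The two forming and breaking bonds have made 52% of their change in bond order on average. The blind forecast that the transition state would be central holds: the saddle point is central.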